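A: The forecaster saw only the structures: `[CH2:2]=[CH:7][C:6](C)(C)[O:1][c:11]1[cH:4][c:9]([c:3]([n:13][cH:12]1)-c1ccccc1)C(O)=O>>[C:9]1([C@@H:4]([CH2:2][CH:7]=[C:6](C)C)[C:11](=[O:1])[CH:12]=[N:13][C:3]=1c1ccccc1)C(=O)O`. The forecaster pictured a six-atom array running C4, C11, O1, C6, C7, C2.

B: What is the step, as drawn?

A: The reaction is the Claisen rearrangement of an allyl aryl ether.

B: Read the structures for me.

A: In the reactant a six-membered ring holds the nitrogen N13, with a phenyl group on C3 and a carboxylic acid on C9. O1 stands on the ring carbon C11 and links it to C6, which bears two methyl groups and the alkene carbons C7 and C2. In the product C6-O1 breaks and C2-C4 forms, so C4 bears a hydrogen and the new chain, and O1 is a ketone oxygen on C11. C7-C6 turns into a double bond and C2-C7 turns into a single bond. In the drawn product O1-C11, C12-N13 and C3-C9 are double bonds, while C11-C4, C9-C4 and C11-C12 are single bonds.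

B: What did the forecaster make of the barrier?

A: The forecaster reasoned that the step should pay for the loss of the pyridine ring's character. The forecaster argued that the two methyl groups should weaken the carbon-oxygen bond. The forecaster thought that they should also stabilize a partial positive charge at C6. It expected the allyl fragment to take on cationic character and the ring oxygen to become phenoxide-like.

B: And the ring substituents?

A: The forecaster judged that the electron-poor ring should make the aryloxy unit a better leaving fragment. The forecaster concluded that these effects should lower the barrier, and it committed to one figure.

B: And the geometry?

A: The forecaster thought that the tertiary centre should make the transition state dissociative. It expected bond breaking to run ahead of bond making. The forecaster reasoned that C6-O1 should be stretched well beyond its normal length. The forecaster argued that C2-C4 should be long too, since the ring should resist commitment until the allyl fragment had largely detached.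

B: Now the calculation. What kind is it?

A: Behind coordinates and energies stands a neural network potential named OrbMol v2. Here, the zero is the starting minimum, with gas-phase electronic energy.

B: How high is the climb?

A: This step has a barrier that comes to 33.1 kcal/mol. The blind guess of 30.0 kcal/mol for the barrier came out 3.1 kcal/mol too low. The path started from a single starting conformer.

B: And between the two minima?

A: Next comes a 12.1 kcal/mol reaction energy from the first minimum to the last.

B: What do the bonds look like at the saddle point?

A: The Wiberg bond orders come from GFN2-xTB. The bonds that form and break show C2-C4 with a bond order of 0.33 at the saddle point and C6-O1 with a bond order of 0.22. The allyl part has C7-C6 with a bond order of 1.42 and C2-C7 with a bond order of 1.47.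

B: And the ring?

A: Around C4 stand C11-C4 with a bond order of 1.19 and C9-C4 with a bond order of 1.24. On the oxygen side the computation returns O1-C11 with a bond order of 1.48 and C11-C12 with a bond order of 1.14. Elsewhere in the ring stand C12-N13 with a bond order of 1.62 and C3-C9 with a bond order of 1.46.

B: Now the lengths, with the bond that breaks.

A: The optimised structures have C6-O1 measuring 1.46 Å at the path's reactant end and C6-O1 measuring 2.20 Å in the transition structure. The guess of 2.25 Å for C6-O1 proved 0.05 Å too long.

B: And the bond that forms?

A: Here the computation gives C2-C4 of length 1.57 Å at the product end of the path and C2-C4 measuring 2.17 Å at the transition state. The guess of 2.45 Å for C2-C4 proved 0.28 Å too long. The potential was trained to match ωB97M-V/def2-TZVPD. The energy of the saddle point was lowered by three tenths of a kcal/mol, to agree with DFT on steps of this kind.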